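`c1ccc([N+:4](=[CH2:7])[O-:9])cc1.C[C:6]#[C:3]CC#N`

Two bonds have to be made in this step, C7-C3 and O9-C6, and the reaction as drawn is `c1ccc([N+:4](=[CH2:7])[O-:9])cc1.C[C:6]#[C:3]CC#N>>C[C:6]1=[C:3](CC#N)[CH2:7][N:4](c2ccccc2)[O:9]1`. As drawn, from left to right, this step is a 1,3-dipolar cycloaddition of a nitrone to an alkyne. In the nitrone, N4 carries the phenyl group, the methylene carbon C7 and the oxygen O9, with a formal positive charge on N4 and a formal negative charge on O9. In the alkyne, C3 bears the cyanomethyl group and C6 bears the methyl group, and these two carbons are joined by a triple bond. No bond is drawn as breaking. C7-N4 drops to a single bond, and C3-C6, a triple bond on the left of the drawing, stands as a double bond on the right. The ring of the drawn product has five atoms: C3, C7, N4, O9 and C6, in that order around it. In that ring C3 carries the cyanomethyl group and is bonded to C7, while C6 carries the methyl group and is bonded to O9. The phenyl group stays on N4, the cyano group is drawn alike on both sides, and the drawn product has no formal charges.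

For the path, energies are given in electronic energy at B3LYP-D3(BJ)/def2-SVP in the gas phase and a barrier is counted from the complex of the two partners, unless something else is named. Likewise, bond orders are Wiberg bond orders in the IAO basis. The pairs of atoms to watch are C7 with C3 and O9 with C6. The point at 4% of the stretch of the path in which the bonds change has an electronic energy at B3LYP-D3(BJ)/def2-SVP in the gas phase of 7.0 kcal/mol above the complex of the two partners, with 2.68 Å for C7-C3 (bond order 0.06), 2.51 Å for O9-C6 (0.06).

Where does the transition state lie? The transition state lies at 39% of the stretch of the path in which the bonds change. How high does it stand? Its height comes out as a barrier of 14.6 kcal/mol at B3LYP-D3(BJ)/def2-SVP in the gas phase, in electronic energy, above the complex of the two partners. Beside it, the calculation also has a barrier of 17.5 kcal/mol at ωB97M-V/def2-TZVP//B3LYP-D3(BJ)/def2-SVP in the gas phase, in electronic energy, above the complex of the two partners. How far have the two forming bonds come at that saddle point? At the transition state the two forming bonds stand, on average, at 30% of their change in bond order; under 40% counts as early and over 60% as late, so it is early; the per cent of the stretch measures something else, the place on the way. Along the path the bonds change in one stage.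

Toward the close of the stretch, the same pairs of atoms, C7 with C3 and O9 with C6, come up again. The point at 99% of the stretch of the path in which the bonds change has an electronic energy at B3LYP-D3(BJ)/def2-SVP in the gas phase of 33.3 kcal/mol below the complex of the two partners, with 1.54 Å for C7-C3 (bond order 0.97), 1.45 Å for O9-C6 (0.97). The point at 99% of that stretch is not the path's end: its energy stands 12.1 kcal/mol above the minimum at the product end of the path. The calculation gives a reaction energy of -45.4 kcal/mol at B3LYP-D3(BJ)/def2-SVP in the gas phase, in electronic energy, between the minima at the two ends of the path.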